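`CC(C)(C)[C@@:2]1(C)[C:3](C)=[CH:7][C:9]1=O`

Four-membered ring, all carbon. C2 carries a tert-butyl group and a methyl group and has no hydrogen. C3, its neighbour in the ring, carries a methyl group and is joined by the ring double bond to C7, which carries one hydrogen. C9 is the carbonyl carbon, and it closes the ring back onto C2.

The step as drawn runs `CC(C)(C)[C@@:2]1(C)[C:3](C)=[CH:7][C:9]1=O>>CC(C)(C)/[C:2](C)=[C:3](\C)[CH:7]=[C:9]=O`.

As drawn, from left to right, this step is an electrocyclic ring opening of a cyclobutenone to a vinylketene.

Reading across the arrow: C9-C2 breaks, the one bond drawn as lost. C3-C2 rises to a double bond. C7-C3 drops to a single bond. C9-C7 rises to a double bond, so C9 ends with double bonds to both C7 and its oxygen. The four ring atoms end as an open chain, C2 to C3 to C7 to C9, and the tert-butyl group and both methyl groups stay on the carbons that held them in the ring.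

The saddle point and the minima on both sides were optimised at B3LYP-D3(BJ)/def2-SVP in the gas phase. Every other level in these notes is a single point on those same structures.

So what is open? How high is the saddle point above the ring? How far does that number differ at B3LYP-D3(BJ)/def2-TZVP, with the same functional and another basis set? How far at ωB97X-D/def2-TZVP, with another functional on that basis set? And what separates the two ends of the path?

Read every energy as electronic energy at B3LYP-D3(BJ)/def2-SVP in the gas phase unless the sentence names something else, and every barrier as measured from the reactant at its lowest located minimum.

Start with the basis set alone: set against B3LYP-D3(BJ)/def2-SVP, B3LYP-D3(BJ)/def2-TZVP//B3LYP-D3(BJ)/def2-SVP lowers the barrier, counted from the reactant at its lowest located minimum, by 1.8 kcal/mol, both in electronic energy in the gas phase. Now the functional as well, on that basis set: set against B3LYP-D3(BJ)/def2-SVP, ωB97X-D/def2-TZVP//B3LYP-D3(BJ)/def2-SVP raises the barrier, counted from the reactant at its lowest located minimum, by 3.7 kcal/mol, both in electronic energy in the gas phase.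

For the climb to the saddle point, keeping the structures of the saddle point and of the minima on both sides as B3LYP-D3(BJ)/def2-SVP gave them, the barrier in electronic energy above the reactant at its lowest located minimum in the gas phase is 31.6 kcal/mol at B3LYP-D3(BJ)/def2-SVP, 29.8 kcal/mol at B3LYP-D3(BJ)/def2-TZVP and 35.3 kcal/mol at ωB97X-D/def2-TZVP.

Now the two ends of the path. The ring and the open chain stand apart by a reaction energy in electronic energy between the reactant and the product, each at its lowest located minimum at B3LYP-D3(BJ)/def2-SVP in the gas phase that comes to 9.3 kcal/mol. Next in line comes a reaction energy in electronic energy between the reactant and the product, each at its lowest located minimum at B3LYP-D3(BJ)/def2-TZVP//B3LYP-D3(BJ)/def2-SVP in the gas phase that comes to 6.2 kcal/mol. The set closes with a reaction energy in electronic energy between the reactant and the product, each at its lowest located minimum at ωB97X-D/def2-TZVP//B3LYP-D3(BJ)/def2-SVP in the gas phase that comes to 11.4 kcal/mol.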